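Start with the ring of five atoms in which the bonds change. Three of them belong to the dipole `CC/[CH:5]=[N+:3](/C)[CH2-:4]`: C5, which carries the ethyl group; the middle atom N3, which carries the methyl group; and the unsubstituted carbon C4. As drawn, N3 bears the plus charge and C4 the minus charge. The other two belong to the imine `COC[N:7]=[CH2:9]`: C9, a methylene end, and N7, which carries the methoxymethyl group.

How can these five atoms close up? Each end of the dipole has to meet one end of the imine, and you can pair them in two ways. In `CC/[CH:5]=[N+:3](/C)[CH2-:4].COC[N:7]=[CH2:9]>>CC[C@H:5]1[N:3](C)[CH2:4][N:7](COC)[CH2:9]1`, C5-C9 and C4-N7 form, and the ring is `CC[C@@H:5]1[CH2:9][N:7](COC)[CH2:4][N:3]1C`, with N7 bonded to C4 and C9. In `CC/[CH:5]=[N+:3](/C)[CH2-:4].COC[N:7]=[CH2:9]>>CC[C@H:5]1[N:3](C)[CH2:4][CH2:9][N:7]1COC`, C5-N7 and C4-C9 form, and the ring is `CC[C@H:5]1[N:3](C)[CH2:4][CH2:9][N:7]1COC`, with N7 bonded to C5 and C9. Whichever pairing you take, C5-N3 drops to a single bond, and C9-N7 drops to a single bond as well.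

That makes two pairings, yet there are four paths. Each pairing has an endo and an exo form: in endo the methoxymethyl group on N7 points to the side of N3, and in exo it points away from N3. So you have the endo carbon to substituted carbon path and the exo carbon to substituted carbon path, both joining C9 to C5, and the endo carbon to unsubstituted carbon path and the exo carbon to unsubstituted carbon path, both joining C9 to C4.

Three questions are open. How far have the new bonds come at each transition state? How high is each barrier? And in what do the four transition states differ?

Take the bonds. By bond order is meant the Wiberg bond order in the IAO basis, by charge the IAO charge, at B3LYP-D3(BJ)/def2-SVP. In the optimised structures, C5-C9 has covered 30% of the way to its product bond order at the transition state of the endo carbon to substituted carbon path, and C4-N7 has covered 18% of the way to its product bond order. Now the endo carbon to unsubstituted carbon path, with the other pair of new bonds: C5-N7 has covered 16% of the way to its product bond order at the transition state of the endo carbon to unsubstituted carbon path, and C4-C9 has covered 27% of the way to its product bond order. Its exo partner comes next: C5-N7 has covered 16% of the way to its product bond order at the transition state of the exo carbon to unsubstituted carbon path, and C4-C9 has covered 31% of the way to its product bond order. That leaves the exo carbon to substituted carbon path: C5-C9 has covered 29% of the way to its product bond order at the transition state of the exo carbon to substituted carbon path, and C4-N7 has covered 17% of the way to its product bond order. Where do these saddle points stand along their paths? The transition state is early in all four paths.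

Now the energies. Energies are given in electronic energy at ωB97M-V/def2-TZVP//B3LYP-D3(BJ)/def2-SVP in the gas phase and a barrier is counted from the separated molecules, unless something else is named. In the calculation, the four paths line up in rising order of the barrier in electronic energy above the separated molecules at ωB97M-V/def2-TZVP//B3LYP-D3(BJ)/def2-SVP in the gas phase: the endo carbon to unsubstituted carbon path, -3.8 kcal/mol; the exo carbon to unsubstituted carbon path, -1.6 kcal/mol; the exo carbon to substituted carbon path, -0.5 kcal/mol, and the endo carbon to substituted carbon path, -0.2 kcal/mol, about the same. What about the pair that closes C4-C9, endo against exo? The barrier in electronic energy above the separated molecules at ωB97M-V/def2-TZVP//B3LYP-D3(BJ)/def2-SVP in the gas phase of the endo carbon to unsubstituted carbon path lies 2.2 kcal/mol below that of the exo carbon to unsubstituted carbon path. As computed, the endo carbon to unsubstituted carbon path is favoured over the exo carbon to unsubstituted carbon path, of the paths computed. Across the two pairings, the barrier in electronic energy above the separated molecules at ωB97M-V/def2-TZVP//B3LYP-D3(BJ)/def2-SVP in the gas phase of the endo carbon to substituted carbon path lies 3.6 kcal/mol above that of the endo carbon to unsubstituted carbon path.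

In what do the four transition states differ? Look at C5, the carbon with the ethyl group. In rising order of the charge on C5 at the transition state: the exo carbon to substituted carbon path, -0.14 e, and the endo carbon to substituted carbon path, -0.13 e, about the same; the exo carbon to unsubstituted carbon path, -0.06 e, and the endo carbon to unsubstituted carbon path, -0.04 e, about the same. Does the charge on C5 go along with the barrier?

Among the four paths, in every pair that differs in both, the lower barrier in electronic energy above the separated molecules at ωB97M-V/def2-TZVP//B3LYP-D3(BJ)/def2-SVP in the gas phase goes with the less negative charge on C5 at the transition state; in one further pair the barrier differs though that charge does not.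

Then take C4, the unsubstituted end of the dipole. In rising order of the charge on C4 at the transition state: the endo carbon to unsubstituted carbon path, -0.34 e; the exo carbon to unsubstituted carbon path, -0.30 e; the endo carbon to substituted carbon path, -0.27 e; the exo carbon to substituted carbon path, -0.24 e. Does the charge on C4 go along with the barrier?

Among the four paths, in every pair that differs in both, the lower barrier in electronic energy above the separated molecules at ωB97M-V/def2-TZVP//B3LYP-D3(BJ)/def2-SVP in the gas phase goes with the more negative charge on C4 at the transition state.

Now the reaction energies. In rising order of the reaction energy in electronic energy between the separate, relaxed molecules of the two sides at ωB97M-V/def2-TZVP//B3LYP-D3(BJ)/def2-SVP in the gas phase: the endo carbon to unsubstituted carbon path, -65.6 kcal/mol, and the exo carbon to unsubstituted carbon path, -65.6 kcal/mol, about the same; the endo carbon to substituted carbon path, -64.2 kcal/mol, and the exo carbon to substituted carbon path, -64.2 kcal/mol, about the same. Does the reaction energy go along with the barrier?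

Among the four paths, in every pair that differs in both, the lower barrier in electronic energy above the separated molecules at ωB97M-V/def2-TZVP//B3LYP-D3(BJ)/def2-SVP in the gas phase goes with the lower reaction energy between the separate, relaxed molecules of the two sides; in one further pair the barrier differs though the reaction energy does not.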